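I start with the structures. Here is the whole step as drawn: `COC[C:5]#[N+:6][N-:4][C:3](OC)=[O:1]>>COC[c:5]1[n:6][n:4][c:3](OC)[o:1]1`. I read the left side atom by atom. C5 carries a methoxymethyl group, so an ether oxygen stands one carbon away from C5. C5 is joined to N6 by a triple bond. N6 bears the formal plus charge. N4, next to it, bears the formal minus charge. N4 carries C3, the carbonyl carbon. C3 holds two oxygens: O1, drawn double, and the oxygen of a methoxy group. The chain runs C5, N6, N4, C3, O1, and its two ends are C5 and O1. Now the right side. The drawn product has a five-membered ring. That ring carries the methoxymethyl group and the methoxy group, and the drawing shows no formal charges.

As drawn, from left to right, this step is a ring closure of an N-acyl nitrile imine to a 1,3,4-oxadiazole. The ring closes through the carbonyl oxygen of the alkoxycarbonyl group on nitrogen, not through that group's alkoxy oxygen.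

For the bonds I fix one term: bond orders are Wiberg bond orders in the IAO basis. Now I list them. C5-O1 forms, the one new bond as drawn. C3-O1 drops to a single bond. N4-C3 gains double-bond character. C5-N6 drops to a double bond.

I need energies now. The level is B3LYP-D3(BJ)/def2-SVP in the gas phase and the energies are given in electronic energy, unless something else is named; a barrier is counted from the minimum at the reactant end of the path. I walk the path from the reactant end. Where does the transition state lie? The transition state comes at 30% of the stretch of the path in which the bonds change. The bond to watch there is C5-O1. 30% into the stretch of the path in which the bonds change, the electronic energy at B3LYP-D3(BJ)/def2-SVP in the gas phase stands at 9.5 kcal/mol above the minimum at the reactant end of the path; C5-O1 is 2.23 Å long (bond order 0.23).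

How high is the barrier? The calculation has a barrier in electronic energy above the minimum at the reactant end of the path at B3LYP-D3(BJ)/def2-SVP in the gas phase that comes to 9.5 kcal/mol, and beside it stands a barrier in electronic energy above the minimum at the reactant end of the path at ωB97M-V/def2-TZVP//B3LYP-D3(BJ)/def2-SVP in the gas phase that comes to 6.4 kcal/mol. Is that transition state early or late? Early or late is judged here by the bond order: the forming bond has come 19% of its way at the transition state (early under 40%, late over 60%), which makes it early; the place on the way, in per cent of the stretch, is a second measure. I note this and turn to the shape of the path. Along the path the bonds change in one stage.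

I stay with the new bond. At which place in the stretch is C5-O1 half changed? C5-O1 is half changed at 60% of the stretch of the path in which the bonds change. I go on to the next point and watch C5-O1 there. 74% into the stretch of the path in which the bonds change, the electronic energy at B3LYP-D3(BJ)/def2-SVP in the gas phase stands at 1.5 kcal/mol below the minimum at the reactant end of the path; C5-O1 is 1.74 Å long (bond order 0.70). The point at 74% of that stretch is not the path's end: its energy stands 20.4 kcal/mol above the minimum at the product end of the path. The step comes with a -21.9 kcal/mol reaction energy in electronic energy between the minima at the two ends of the path at B3LYP-D3(BJ)/def2-SVP in the gas phase. This step's reaction energy is better taken from ωB97M-V/def2-TZVP, which on the same geometries gives -31.6 kcal/mol.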